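How far apart do the two alkene geometries put the barriers when an allyl unit shifts from nitrogen to oxygen?

The starting molecule, `[CH2:4]=[CH:6][C@H:3](CC(C)C)[N+:8](C)(C)[O-:9]`, is an amine oxide. N8 carries a formal plus charge, two methyl groups, O9 with a formal minus charge, and C3. C3 in turn holds an isobutyl group and a vinyl group, with C6 as the inner carbon of that vinyl group and C4 as its terminal methylene. The second drawing, `[CH2:4]=[CH:6][C@@H:3](CC(C)C)[N+:8](C)(C)[O-:9]`, is the mirror image at C3. The two paths below are drawn from opposite enantiomers, but that choice is arbitrary: either enantiomer can take either path. Walk along the chain O9, N8, C3, C6, C4 and the oxygen and the terminal methylene are the two ends that can meet.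

The Z-alkene path is `CC(C)C[C@@H:3]([CH:6]=[CH2:4])[N+:8](C)(C)[O-:9]>>CC(C)C/[CH:3]=[CH:6]\[CH2:4][O:9][N:8](C)C`, and the E-alkene path is `CC(C)C[C@H:3]([CH:6]=[CH2:4])[N+:8](C)(C)[O-:9]>>CC(C)C/[CH:3]=[CH:6]/[CH2:4][O:9][N:8](C)C`. Both make and break the same bonds. C4-O9 forms and C3-N8 breaks. C3-C6 rises to a double bond and C4-C6 drops to a single bond. The link between nitrogen and oxygen stays intact. Reading the product off the drawing: C3 keeps the isobutyl group, C6 stays in the middle of the three-carbon unit, and C4 now carries oxygen. So the fork lies in a name: the new double bond comes out Z on one path and E on the other, with the isobutyl group and C4 on the same side of it or on opposite sides.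

Bookkeeping before going on: the bond orders are of Wiberg's kind, in the IAO basis, at B3LYP-D3(BJ)/def2-SVP. Three questions for each path, then. How long are C4-O9 and C3-N8 at the transition state? What share of their change in bond order have they made there? How high is the barrier?

Take the Z-alkene path. Its saddle point shows C4-O9 at 2.23 Å and C3-N8 at 2.23 Å at the Z-alkene transition state. On average the two forming and breaking bonds stand at 46% of their change in bond order, with a synchronicity of 0.63 at the Z-alkene transition state.

Now the E-alkene path, same atoms, same questions. Its saddle point shows C4-O9 at 2.29 Å and C3-N8 at 2.13 Å at the E-alkene transition state. On average the two forming and breaking bonds stand at 40% of their change in bond order, with a synchronicity of 0.62 at the E-alkene transition state.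

Energies next, with one convention for all of them: what follows is electronic energy at ωB97M-V/def2-TZVP on geometries from B3LYP-D3(BJ)/def2-SVP in the gas phase wherever nothing else is named, with each barrier counted from the reactant at its lowest located minimum. Laid side by side, going from the E-alkene path to the Z-alkene path raises the barrier in electronic energy above the reactant at its lowest located minimum at ωB97M-V/def2-TZVP//B3LYP-D3(BJ)/def2-SVP in the gas phase by 3.8 kcal/mol, from 20.7 kcal/mol to 24.5 kcal/mol. The E-alkene path is favoured over the Z-alkene path, of the paths computed. Turning to the products, the reaction energy in electronic energy between the separate, relaxed molecules of the two sides at ωB97M-V/def2-TZVP//B3LYP-D3(BJ)/def2-SVP in the gas phase on the E-alkene path, -13.5 kcal/mol, is lower than that on the Z-alkene path, -12.2 kcal/mol.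

Where do the two saddle points differ? Start with the new bond to oxygen. C4-O9 at the E-alkene transition state, 2.29 Å, is longer than that bond at the Z-alkene transition state, 2.23 Å. Next the bond to nitrogen that is going. C3-N8 at the Z-alkene transition state, 2.23 Å, is longer than that bond at the E-alkene transition state, 2.13 Å. How much of the change in bond order has been made on each path? The mean share of their change in bond order that the two forming and breaking bonds have made at the Z-alkene transition state, 46%, is larger than that at the E-alkene transition state, 40%. And how evenly do the two bonds share that change? The synchronicity at the E-alkene transition state, 0.62, and that at the Z-alkene transition state, 0.63, are about the same. Which of the two bonds has come further within each transition state? At the E-alkene transition state, C4-O9 is less advanced than C3-N8, and at the Z-alkene transition state, C4-O9 is less advanced than C3-N8. Where does each saddle point stand along its path? The transition state is central in both paths.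

The geometry optimisation has its own pair of barriers too, and the barrier in electronic energy above the reactant at its lowest located minimum at B3LYP-D3(BJ)/def2-SVP in the gas phase on the Z-alkene path, 13.2 kcal/mol, is higher than that on the E-alkene path, 10.1 kcal/mol.

Does the C3-N8 distance at the transition state go along with the barrier here?

In this pair the lower barrier in electronic energy above the reactant at its lowest located minimum at ωB97M-V/def2-TZVP//B3LYP-D3(BJ)/def2-SVP in the gas phase goes with the shorter C3-N8 distance at the transition state.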